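`COC(=O)[C:9](C)=[N+:7]=[N-:4].N#C[C:8]#[CH:5]`

What sits on the reacting atoms? In all four reactions the partner is `[CH:5]#[C:8]C#N`, in which C8 bears a cyano group and C5 bears a hydrogen. The other molecule carries the chain C9, N7, N4, with N4 at its end. C9 bears a methyl group in every member, and beside it one further group that varies.

Which bonds change? Two bonds form, C9-C8 and N4-C5, and the drawn product has a ring of five atoms: C9, N7, N4, C5 and C8. C9-N7 drops to a single bond, and C5-C8 drops from a triple to a double bond. For the methoxycarbonyl member the whole change reads `COC(=O)[C:9](C)=[N+:7]=[N-:4].N#C[C:8]#[CH:5]>>COC(=O)[C@:9]1(C)[N:7]=[N:4][CH:5]=[C:8]1C#N`. At the transition state of every member, the reacting atoms form a ring of five atoms.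

What differs from member to member? In `COC(=O)[C:9](C)=[N+:7]=[N-:4]` and `CC(=O)[C:9](C)=[N+:7]=[N-:4]` a carbonyl carbon is bonded directly to C9: that of the methoxycarbonyl group in the first, that of the acetyl group in the second. In `C[C:9](C#N)=[N+:7]=[N-:4]` the carbon of a cyano group is bonded to C9, and in `C[C:9](=[N+:7]=[N-:4])c1ccccc1` a carbon of the phenyl ring. Each varied group thus stands on an atom of the forming bond C9-C8.

How should the four barriers rank? The forecaster reasoned that a group pulling electron density out of C9 would make the diazo compound a poorer nucleophile and a stiffer one. The forecaster expected the lowest barrier for the phenyl member, and it reasoned that this group would conjugate with C9 without strong withdrawal. The methoxycarbonyl member should come next, and the forecaster reasoned that its alkoxy oxygen would push electron density back toward the carbonyl. The forecaster reasoned that the acetyl group would lack that internal donation and would raise the barrier above the ester. The forecaster expected the highest barrier for the cyano member, and it reasoned that this group would pull charge out of C9 most effectively.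

How high are the barriers? The level is ωB97M-V/def2-TZVP//B3LYP-D3(BJ)/def2-SVP in the gas phase and the energies are given in electronic energy, unless something else is named; a barrier is counted from the separated molecules. The blind forecast that the barriers would rise in the order the phenyl member, the methoxycarbonyl member, the acetyl member and the cyano member holds as far as the calculation tells them apart: in rising order of the barrier in electronic energy above the separated molecules at ωB97M-V/def2-TZVP//B3LYP-D3(BJ)/def2-SVP in the gas phase: the phenyl member, 8.8 kcal/mol; the methoxycarbonyl member, 13.9 kcal/mol, and the acetyl member, 14.5 kcal/mol, and the cyano member, 14.6 kcal/mol, about the same. The spread comes to a range of 5.8 kcal/mol between the lowest and the highest value of the barrier in electronic energy above the separated molecules at ωB97M-V/def2-TZVP//B3LYP-D3(BJ)/def2-SVP in the gas phase in the series. Its companion figure is a range of 6.4 kcal/mol between the lowest and the highest value of the barrier in electronic energy above the separated molecules at B3LYP-D3(BJ)/def2-SVP in the gas phase in the series.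

Does the reaction energy change along with the barrier? The calculation has a reaction energy for the methoxycarbonyl member of -49.3 kcal/mol in electronic energy between the separate, relaxed molecules of the two sides at ωB97M-V/def2-TZVP//B3LYP-D3(BJ)/def2-SVP in the gas phase. Beside it stands a reaction energy for the phenyl member of -55.4 kcal/mol in electronic energy between the separate, relaxed molecules of the two sides at ωB97M-V/def2-TZVP//B3LYP-D3(BJ)/def2-SVP in the gas phase. Next comes a reaction energy for the cyano member of -50.8 kcal/mol in electronic energy between the separate, relaxed molecules of the two sides at ωB97M-V/def2-TZVP//B3LYP-D3(BJ)/def2-SVP in the gas phase. The remaining case is a reaction energy for the acetyl member of -49.8 kcal/mol in electronic energy between the separate, relaxed molecules of the two sides at ωB97M-V/def2-TZVP//B3LYP-D3(BJ)/def2-SVP in the gas phase.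

How far have the new bonds come at the saddle point? Bond orders are Wiberg bond orders in the IAO basis, at B3LYP-D3(BJ)/def2-SVP. The transition state is early in all four members. C9-C8 has made 26% of its change in bond order at the transition state of the methoxycarbonyl member, and N4-C5 has made 31% of its change in bond order. At the transition state of the methoxycarbonyl member, N4-C5 and C9-C8 are about equally far along. On average the two forming bonds stand at 28% of their change in bond order at the transition state of the methoxycarbonyl member, and on average the two forming bonds stand at 27% of their change in bond order at the transition state of the phenyl member. For the other two, on average the two forming bonds stand at 28% of their change in bond order at the transition state of the cyano member, and on average the two forming bonds stand at 30% of their change in bond order at the transition state of the acetyl member.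

How evenly do the two forming bonds change? The optimised structures have a synchronicity of 0.92 at the transition state of the methoxycarbonyl member and a synchronicity of 0.87 at the transition state of the phenyl member. The remaining two have a synchronicity of 0.93 at the transition state of the cyano member and a synchronicity of 0.89 at the transition state of the acetyl member.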